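`C[CH:5](C)[CH2:2][O:8][N:9]=[C:6]=O`

Student: When a paper quotes a barrier for this rearrangement, how high is it, and how does the number move when the level of theory changes?

Tutor: Begin with the ring of atoms in which the bonds change. At the saddle point the reacting atoms C5, C2, O8, N9 and C6 form a ring of five atoms. Now read the reactant, `C[CH:5](C)[CH2:2][O:8][N:9]=[C:6]=O`. The carbon C5 carries two methyl groups and is bonded to the methylene carbon C2. C2 is bonded to O8, O8 to N9, and N9 holds the isocyanate carbon C6 by a double bond. In the product, `C[CH:5](C)/[C:6]([O-])=[N:9]\[O+:8]=[CH2:2]`, C5 stands on C6. So C5-C6 forms and C5-C2 breaks: the isopropyl group leaves one end of the chain and arrives at the other. The drawing also shows that C2-O8 rises to a double bond and the C=O bond at C6 drops to a single bond, with a positive formal charge on O8 and a negative one on the oxygen attached to C6.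

The structures tell us which bonds change, and they are silent on the cost. How high is the climb to the saddle point? What do the other levels give on the same set of optimised structures? A convention is needed here: what follows is electronic energy at B3LYP-D3(BJ)/def2-SVP in the gas phase wherever nothing else is named, with each barrier counted from the minimum at the reactant end of the path.

For the climb, the calculation gives a barrier of 66.7 kcal/mol in electronic energy above the minimum at the reactant end of the path at B3LYP-D3(BJ)/def2-SVP in the gas phase. Take the other levels one functional after another. For the second level, the calculation gives a barrier of 68.5 kcal/mol in electronic energy above the minimum at the reactant end of the path at B3LYP/def2-SVP//B3LYP-D3(BJ)/def2-SVP in the gas phase. For the third level, it gives a barrier of 67.6 kcal/mol in electronic energy above the minimum at the reactant end of the path at ωB97M-V/def2-TZVP//B3LYP-D3(BJ)/def2-SVP in the gas phase.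

Where does the product end of the path lie? The calculation gives a reaction energy of 45.8 kcal/mol in electronic energy between the minima at the two ends of the path at B3LYP-D3(BJ)/def2-SVP in the gas phase. The second level gives a reaction energy of 47.1 kcal/mol in electronic energy between the minima at the two ends of the path at B3LYP/def2-SVP//B3LYP-D3(BJ)/def2-SVP in the gas phase. The third gives a reaction energy of 49.1 kcal/mol in electronic energy between the minima at the two ends of the path at ωB97M-V/def2-TZVP//B3LYP-D3(BJ)/def2-SVP in the gas phase.

Now the shifts of the barrier against the level of the geometries, in the same order. According to the calculation, going from B3LYP-D3(BJ)/def2-SVP to B3LYP/def2-SVP//B3LYP-D3(BJ)/def2-SVP, in electronic energy in the gas phase, raises the barrier, counted from the minimum at the reactant end of the path, by 1.8 kcal/mol. Likewise, going from B3LYP-D3(BJ)/def2-SVP to ωB97M-V/def2-TZVP//B3LYP-D3(BJ)/def2-SVP, in electronic energy in the gas phase, moves the barrier, counted from the minimum at the reactant end of the path, by 0.9 kcal/mol, which counts as about the same.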